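Start with the ring of reacting atoms at the saddle point, five of them, in this step: `CC(C)(C)OC(=O)[CH:2]=[N+:9]=[N-:1].FC[C:8]#[CH:3]>>CC(C)(C)OC(=O)[C@H:2]1[N:9]=[N:1][CH:3]=[C:8]1CF`. Walk round it with me: C2, N9, N1, C3, C8, and back to C2. The step drawn here, read from left to right, is a 1,3-dipolar cycloaddition of a diazo compound to an alkyne.

What can you read off the drawing? In the left-hand molecule, C2 carries a hydrogen and the ester group and is joined to N9, and N9 is joined to the end atom N1. In the other molecule, C8 carries the fluoromethyl group and C3 is the terminal carbon. Which bonds are new? There are two: C2-C8 forms and N1-C3 forms. C2-N9 drops to a single bond. C8-C3 is drawn triple on the left and double on the right.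

Where do the structures come from? The saddle point and the minima on both sides were optimised at B3LYP-D3(BJ)/def2-SVP in the gas phase. Every other level you meet today is a single point on those geometries. Two questions are open. How high is the barrier at each level? And how far does each value stand from the one at the geometry's own level?

Now for the energies. Unless something else is named, an energy here is an electronic energy at B3LYP-D3(BJ)/def2-SVP in the gas phase and a barrier is counted from the separated molecules. For this step the calculation gives a 12.9 kcal/mol barrier at B3LYP-D3(BJ)/def2-SVP in the gas phase, in electronic energy, above the separated molecules. And the other end of the path? There you find a -48.7 kcal/mol reaction energy at B3LYP-D3(BJ)/def2-SVP in the gas phase, in electronic energy, between the separate, relaxed molecules of the two sides.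

Now keep the functional and take another basis set. What do you get? On those same geometries you get an 11.2 kcal/mol barrier at B3LYP-D3(BJ)/6-31G(d)//B3LYP-D3(BJ)/def2-SVP in the gas phase, in electronic energy, above the separated molecules. Beside it stands a -52.5 kcal/mol reaction energy at B3LYP-D3(BJ)/6-31G(d)//B3LYP-D3(BJ)/def2-SVP in the gas phase, in electronic energy, between the separate, relaxed molecules of the two sides. Going from B3LYP-D3(BJ)/def2-SVP to B3LYP-D3(BJ)/6-31G(d)//B3LYP-D3(BJ)/def2-SVP, in electronic energy in the gas phase, lowers the barrier, counted from the separated molecules, by 1.7 kcal/mol.

Next, keep the basis set of the geometry's level and take another functional. Here you read a 12.2 kcal/mol barrier at PBE0-D3(BJ)/def2-SVP//B3LYP-D3(BJ)/def2-SVP in the gas phase, in electronic energy, above the separated molecules. The product side comes with a -57.1 kcal/mol reaction energy at PBE0-D3(BJ)/def2-SVP//B3LYP-D3(BJ)/def2-SVP in the gas phase, in electronic energy, between the separate, relaxed molecules of the two sides. Going from B3LYP-D3(BJ)/def2-SVP to PBE0-D3(BJ)/def2-SVP//B3LYP-D3(BJ)/def2-SVP, in electronic energy in the gas phase, moves the barrier, counted from the separated molecules, by 0.7 kcal/mol: the two values count as about the same.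

Who is next? One further functional, on that same basis set. You now have a 16.2 kcal/mol barrier at ωB97X-D/def2-SVP//B3LYP-D3(BJ)/def2-SVP in the gas phase, in electronic energy, above the separated molecules. With it goes a -54.6 kcal/mol reaction energy at ωB97X-D/def2-SVP//B3LYP-D3(BJ)/def2-SVP in the gas phase, in electronic energy, between the separate, relaxed molecules of the two sides. Going from B3LYP-D3(BJ)/def2-SVP to ωB97X-D/def2-SVP//B3LYP-D3(BJ)/def2-SVP, in electronic energy in the gas phase, raises the barrier, counted from the separated molecules, by 3.3 kcal/mol.

Last, change functional and basis set both. What stands there? You find a 19.0 kcal/mol barrier at M06-2X/def2-TZVP//B3LYP-D3(BJ)/def2-SVP in the gas phase, in electronic energy, above the separated molecules. The other end of the path carries a -45.3 kcal/mol reaction energy at M06-2X/def2-TZVP//B3LYP-D3(BJ)/def2-SVP in the gas phase, in electronic energy, between the separate, relaxed molecules of the two sides. Going from B3LYP-D3(BJ)/def2-SVP to M06-2X/def2-TZVP//B3LYP-D3(BJ)/def2-SVP, in electronic energy in the gas phase, raises the barrier, counted from the separated molecules, by 6.1 kcal/mol.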